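Student: When a hydrogen of the methyl group in `C/[N:2]=[N:8]\[CH3:5]` hops over to the neighbouring nitrogen, how does that journey run, and how high is the hill?

Let us begin with what the drawing shows. The molecule is a chain of four heavy atoms: a methyl group on N2, a double bond from N2 to N8, and a second methyl group, whose carbon is C5, on N8. H5 is one of the hydrogens on C5. With labels the step is `C/[N:2]=[N:8]\[CH3:5]>>C/[N:2]=[NH+:8]\[CH2-:5]`. The C5-H5 bond breaks and the N8-H5 bond forms. In the product `[CH2-:5]/[NH+:8]=[N:2]\C` the nitrogen N8 carries a formal positive charge and C5, now a methylene end, a formal negative one. C5, N8 and H5 make up a three-membered ring at the transition state, while N2 sits outside that ring.

Somebody who saw only these drawings made a forecast, and its reasoning is worth retelling. The forecaster reasoned that a hydrogen bridging two adjacent atoms in a three-membered arrangement should be costly. It thought that the lone pair on N8 would point away from the methyl group. The forecaster argued that separated charges in the gas phase would find nothing in the skeleton to spread them (a mistake, since conjugation spreads the negative charge from C5 onto N2), and concluded that the product should lie high and the barrier should be large. The forecaster inferred that the transition state would be late and would look like the product. It pictured the bond to carbon as largely gone while the bond to nitrogen would still be forming, so that C5-H5 would change before N8-H5. The forecaster expected a single event, with the path running in one stage.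

Now we walk the path. Two conventions come beforehand. On energies, barriers are counted from the minimum at the reactant end of the path; unless something else is named they are given in electronic energy, in the gas phase, at B3LYP-D3(BJ)/def2-SVP. On the bonds, by bond order is meant the Wiberg bond order in the IAO basis, by charge the IAO charge.

Look at H5 near the reactant end and ask how it stands between its two partners: at 6% of the stretch of the path in which the bonds change the electronic energy at B3LYP-D3(BJ)/def2-SVP in the gas phase is 21.9 kcal/mol above the minimum at the reactant end of the path, with N8-H5 at 1.61 Å (bond order 0.05), C5-H5 at 1.14 Å (0.86).

What does the top of the hill cost? At the level of the path itself the calculation finds a 57.6 kcal/mol barrier in electronic energy above the minimum at the reactant end of the path at B3LYP-D3(BJ)/def2-SVP in the gas phase. A second functional on the same geometries yields a 61.6 kcal/mol barrier in electronic energy above the minimum at the reactant end of the path at ωB97M-V/def2-TZVP//B3LYP-D3(BJ)/def2-SVP in the gas phase. On the height, then, the blind forecast of 70.0 kcal/mol for the barrier in electronic energy above the minimum at the reactant end of the path at B3LYP-D3(BJ)/def2-SVP in the gas phase was 12.4 kcal/mol too high.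

Where along the way does that summit stand? The transition state comes at 58% of the stretch of the path in which the bonds change. The blind forecast that the transition state would be late does not hold: judged by how far the bond changes have come, the transition state is central.

Next comes the question of sequence between the two bonds to H5. At the transition state, C5-H5 and N8-H5 are about equally far along. The blind forecast that C5-H5 would change before N8-H5 along the path stays open: the calculation does not settle it.

As to the number of stages, the forecast that the path would run in one stage holds: along the path the bonds change in one stage.

Finally, turn to the product end and look again at H5 and its two partners: at 93% of the stretch of the path in which the bonds change the electronic energy at B3LYP-D3(BJ)/def2-SVP in the gas phase is 40.8 kcal/mol above the minimum at the reactant end of the path, with N8-H5 at 1.06 Å (bond order 0.80), C5-H5 at 1.67 Å (0.07).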